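Begin with the groups you can read off the drawing: `CCC[C@:6]1(CC)[CH2:5][C:3](=O)[O:4]1>>CCC[C:6](CC)=[O:4].O=[C:3]=[CH2:5]`. As drawn, from left to right, this step is a [2+2] cycloreversion of a beta-lactone to a ketene and a carbonyl compound. What sits on the reacting atoms? C6 carries a propyl chain and an ethyl chain, and it has no hydrogen of its own. Its other two bonds go to the ring oxygen O4 and to C5. With four different groups around it, C6 is a stereocentre, and the drawing specifies its configuration. Next door, C5 is a plain methylene group: two hydrogens, no substituent. C3 is the carbonyl carbon of the lactone, and its carbonyl oxygen stands outside the ring. O4 links C3 to C6. Walk round the ring, C3, O4, C6, C5 and back to C3, and you count four members. Which bonds change? Two ring bonds break, C5-C6 and O4-C3, and you can check that these two share no atom. What about the other two ring bonds? Each of them stays, with a new order. C5-C3 rises to a double bond, and this gives you ketene: C3 now bears a double bond on each side, one to the methylene end and one to its carbonyl oxygen. C6-O4 rises to a double bond, and this gives you an open-chain ketone: C6 now bears a carbonyl oxygen between its propyl and ethyl chains, and the stereocentre is gone. The carbonyl bond on C3 is drawn double on both sides of the arrow. One molecule stands on the left, two on the right, and every atom of the lactone is found in those two. Counted from the reactant at its lowest located minimum: electronic energies, gas phase, geometries from B3LYP-D3(BJ)/def2-SVP throughout. +0.7 kcal/mol: by so much this step's barrier moves from M06-2X/def2-TZVP, 55.0 kcal/mol, to ωB97M-V/def2-TZVP, 55.7 kcal/mol. For that change the class's median is +0.7 kcal/mol over 161 steps computed alike; eight of ten lie between +0.1 kcal/mol and +1.6 kcal/mol; this step lies inside that span. In eight of ten or more of these steps the class's median, added to the barrier at M06-2X/def2-TZVP, gave the barrier at ωB97M-V/def2-TZVP to within 0.9 kcal/mol: on a next step of the class computed alike allow for that much. Held against this step: the sum, 55.7 kcal/mol, lies 0.0 kcal/mol from the barrier at ωB97M-V/def2-TZVP, 55.7 kcal/mol: inside the allowance.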